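Groups on the reacting atoms, read off the drawing. The alkene `O=C/[CH:4]=[CH:7]/c1ccco1` has a formyl group on C4 and a furan ring on C7, attached through the ring carbon next to the furan oxygen. C4 and C7 each bear one hydrogen as well, and the formyl group and the furan ring are drawn trans across the double bond between them. The other partner, `[CH:6]#[N+:8][O-:1]`, has nothing on C6 beyond one hydrogen. C6 is triple-bonded to N8, which has the formal plus charge, and the formal minus charge is on the terminal O1.

The whole step as drawn: `[CH:6]#[N+:8][O-:1].O=C/[CH:4]=[CH:7]/c1ccco1>>O=C[C@H:4]1[O:1][N:8]=[CH:6][C@@H:7]1c1ccco1`.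

The step drawn here, read from left to right, is a 1,3-dipolar cycloaddition of a nitrile oxide to an alkene.

Which ends meet: C6 bonds to C7, the furan-bearing carbon, and O1 bonds to C4, the formyl-bearing carbon. Two bonds form, C6-C7 and O1-C4. The C6-N8 triple bond drops to a double bond, and the C7-C4 double bond drops to a single bond. N8-O1 is drawn as a single bond on both sides. The formyl group and the furan ring stay attached where they were. At the saddle point the reacting atoms form a ring of five atoms, and the formyl group's C=O is s-cis to the reacting C7-C4 double bond.

New in the product `O=C[C@H:4]1[O:1][N:8]=[CH:6][C@@H:7]1c1ccco1` is the ring closed by those two bonds, running C4, O1, N8, C6, C7. C4 now bears O1, the formyl group and one hydrogen; C7 bears C6, the furan ring and one hydrogen. The formal charges on N8 and O1 are gone.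

Geometries from B3LYP-D3(BJ)/def2-SVP; on them electronic energies in the gas phase, barriers from the separated molecules.

11.7 kcal/mol at B3LYP-D3(BJ)/def2-SVP, 14.8 kcal/mol at B3LYP-D3(BJ)/def2-TZVP: this step's barrier moves by +3.1 kcal/mol between the two.

For that change the class's median is +2.9 kcal/mol over 1,453 steps computed alike; eight of ten lie between +2.1 kcal/mol and +4.0 kcal/mol; this step lies inside that span.

Add the class's median to a barrier at B3LYP-D3(BJ)/def2-SVP: in eight of ten or more of these steps the sum lay within 1.1 kcal/mol of the barrier at B3LYP-D3(BJ)/def2-TZVP; on a next step of the class allow for as much.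

Held against this step: the sum, 14.6 kcal/mol, lies 0.2 kcal/mol from the barrier at B3LYP-D3(BJ)/def2-TZVP, 14.8 kcal/mol: inside the allowance.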